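`C=[N:8][C:2](=O)[NH:9][C:1](=C)C`

Look at what sits around the reacting atoms before anything else. C2 carries the carbonyl oxygen and stands between two nitrogens, N8 and N9. N8 bears a methylene end through its double bond. N9 bears a hydrogen and is joined to C1, and C1 carries a methyl group and a second methylene end through a double bond of its own. So you have an open chain, with no ring anywhere in the drawing. Here is the step as drawn: `C=[N:8][C:2](=O)[NH:9][C:1](=C)C>>C=[N:8][C:1](=C)C.O=[C:2]=[NH:9]`.

What must happen? Compare the two sides, atom by atom. C1-N8 forms, N9-C1 breaks and C2-N8 breaks, so one chain gives two molecules. N9-C2 rises to a double bond, and C2 keeps its oxygen. At the transition state the reacting atoms N8, C2, N9 and C1 form a ring of four atoms.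

What would you predict from the structures alone? Here is how a forecaster reasoned. The forecaster reasoned that a shift across a ring of four atoms would be orbitally awkward, and that it would need a lot of energy. The forecaster thought that C1 would be too electron-rich for N8 to add to it while N9 stayed bound. It reasoned that N9-C1 would have to loosen first and leave C1 electron-poor, and that N8 could then capture it. One would expect two stages through a single transition state: the loosening of N9-C1 and the departure of the isocyanate fragment, then the closing of C1-N8. The forecaster judged that the products would be electronically poorer than the reactant, and that the fragmentation should be substantially endothermic. That should place the transition state late.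

Now follow the path itself, and keep your eye on the energy and on three bonds at each point. What follows is electronic energy at B3LYP-D3(BJ)/def2-SVP in the gas phase wherever nothing else is named, with each barrier counted from the minimum at the reactant end of the path. By bond order is meant the Wiberg bond order in the IAO basis.

What is there to look at on the climb? You want the distance from C1 to N8, and the two bonds that must go, N9-C1 and C2-N8. At 1% of the stretch of the path in which the bonds change the electronic energy at B3LYP-D3(BJ)/def2-SVP in the gas phase is 19.4 kcal/mol above the minimum at the reactant end of the path, with C1-N8 at 2.23 Å (bond order 0.06), N9-C1 at 1.46 Å (0.97), C2-N8 at 1.42 Å (0.99).

Next, the saddle point. Where does the transition state lie on this stretch? The transition state comes at 34% of the stretch of the path in which the bonds change. And what do the three bonds look like there? At 34% of the stretch of the path in which the bonds change the electronic energy at B3LYP-D3(BJ)/def2-SVP in the gas phase is 63.4 kcal/mol above the minimum at the reactant end of the path, with C1-N8 at 1.64 Å (bond order 0.69), N9-C1 at 1.78 Å (0.55), C2-N8 at 1.49 Å (0.84). The blind forecast that the transition state would be late does not hold: judged by how far the bond changes have come, the transition state is central.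

How high is that point? The climb comes out as a barrier in electronic energy above the minimum at the reactant end of the path at B3LYP-D3(BJ)/def2-SVP in the gas phase that comes to 63.4 kcal/mol. Beside it stands a barrier in electronic energy above the minimum at the reactant end of the path at ωB97M-V/def2-TZVP//B3LYP-D3(BJ)/def2-SVP in the gas phase that comes to 62.9 kcal/mol. The blind forecast of 44.0 kcal/mol for the barrier in electronic energy above the minimum at the reactant end of the path at B3LYP-D3(BJ)/def2-SVP in the gas phase was 19.4 kcal/mol too low.

Do the bonds change together or one after the other? Take C2-N8 as your reference here. Along the path N9-C1 changes before C2-N8, and along the path C1-N8 changes before C2-N8. Each bond also has its own mark on the stretch: C1-N8 reaches half of its change at 28% of the stretch of the path in which the bonds change, N9-C1 reaches half of its change at 34% of that stretch, and C2-N8 reaches half of its change at 75% of that stretch. The blind forecast that the isocyanate fragment would depart before C1-N8 closed does not hold. Next, the pair of bonds at C1. The blind forecast that N9-C1 would change before C1-N8 along the path has the numbers leaning against it: they put C1-N8 ahead, though not by enough on every measure for a firm call. As for the course of the whole path, the forecast that the path would run in two stages holds: the path runs in two stages through a single transition state, with no minimum between them.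

Now the last point to look at, with the same three bonds in view. At 99% of the stretch of the path in which the bonds change the electronic energy at B3LYP-D3(BJ)/def2-SVP in the gas phase is 22.6 kcal/mol above the minimum at the reactant end of the path, with C1-N8 at 1.40 Å (bond order 1.06), N9-C1 at 2.92 Å (0.00), C2-N8 at 2.20 Å (0.15). At 99% of that stretch the path is not yet at its end: the energy there lies 10.6 kcal/mol above the minimum at the product end of the path. The step as a whole has a reaction energy of 12.0 kcal/mol in electronic energy between the minima at the two ends of the path at B3LYP-D3(BJ)/def2-SVP in the gas phase.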